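Question: for the step `N#Cc1ccc([C@H:3]2[CH:1]=[CH:8][O:5]2)cc1>>N#Cc1ccc(/[CH:3]=[CH:1]/[CH:8]=[O:5])cc1`, which bonds change, where does the transition state lie between reactant and product, and how high is the barrier?

Answer: O5-C3 breaks, which opens the ring of the reactant. O5-C8 rises to a double bond, C1-C3 rises to a double bond, and C8-C1 drops to a single bond. The reactant holds a ring of four atoms, three carbons and one oxygen. The ring atom C3 carries one hydrogen and a benzene ring with a cyano group at its para position, while C1 and C8 each carry one hydrogen. In the product, the aryl group stands on one end of a trans carbon-carbon double bond and the aldehyde group on the other.

As drawn, from left to right, this step is a four-electron ring opening of a 2H-oxete.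

Three questions are open. How far has O5-C3 stretched at the transition state? How far have the other three bonds moved by that point? Do the two atoms of the breaking bond take up or give away charge on the way there?

For the analysis of these bonds, the bond orders are of Wiberg's kind, in the IAO basis and the charges are IAO charges, at B3LYP-D3(BJ)/def2-SVP. The calculation places O5-C3 at 1.47 Å at the reactant end of the path and O5-C3 at 1.97 Å at the transition state. The saddle point has an O5-C3 bond order of 0.51, and O5-C3 has covered 48% of the way to its product bond order. The three remaining bonds of the ring show an O5-C8 bond order of 1.35, a C1-C3 bond order of 1.19 and a C8-C1 bond order of 1.55. Where does this place the saddle point on the path? This is a central transition state, and the path runs in one stage.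

What of the charges on the two atoms of the breaking bond? The oxygen has a charge of -0.37 e on O5 at the reactant end of the path and a charge of -0.42 e on O5 at the transition state. Its carbon partner has a charge of 0.11 e on C3 at the reactant end of the path and a charge of 0.07 e on C3 at the transition state.

That leaves the energies, and for these barriers are counted from the minimum at the reactant end of the path; unless something else is named they are given in electronic energy, in the gas phase, at ωB97M-V/def2-TZVP//B3LYP-D3(BJ)/def2-SVP. How high is the climb to the saddle point? The computed path has a barrier of 22.4 kcal/mol in electronic energy above the minimum at the reactant end of the path at ωB97M-V/def2-TZVP//B3LYP-D3(BJ)/def2-SVP in the gas phase. Where does the step end? It closes with a reaction energy in electronic energy between the minima at the two ends of the path at ωB97M-V/def2-TZVP//B3LYP-D3(BJ)/def2-SVP in the gas phase that comes to -26.2 kcal/mol.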